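Which bonds have to be made and broken in `CC(C)c1ccc([C:3]2=[CH:6][C:4](=[O:1])[C:8](=[O:9])[O:10]2)cc1>>CC(C)c1ccc([C:3]([CH:6]=[C:4]=[O:1])=[O:10])cc1.[C-:8]#[O+:9]`? Two bonds break, O10-C8 and C8-C4, and both of them meet at C8. The ring of `CC(C)c1ccc([C:3]2=[CH:6][C:4](=[O:1])[C:8](=[O:9])[O:10]2)cc1` has five atoms, C3, C6, C4, C8 and O10, and O9 is bonded to C8. Once those two bonds are gone, what is left of the ring? An open chain, `CC(C)c1ccc([C:3](=[O:10])[CH:6]=[C:4]=[O:1])cc1`, with C8 and O9 leaving as `[C-]#[O+]`. Along the chain, O10-C3 rises to a double bond, C6-C3 drops to a single bond and C4-C6 rises to a double bond, while in the leaving fragment C8-O9 rises to a triple bond. The step drawn here, read from left to right, is a loss of carbon monoxide from a furan-2,3-dione to an alpha-oxoketene.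

You have one set of structures to work with. The saddle point and the minima on both sides were optimised at B3LYP-D3(BJ)/def2-SVP, and every other level you meet here is a single point on those structures. What is open? How high is the saddle point, and how far does that number differ from level to level? Take the convention to start with: unless something else is named, an energy here is an electronic energy at B3LYP-D3(BJ)/def2-SVP in the gas phase, and a barrier is counted from the reactant at its lowest located minimum. For the saddle point of this step, the calculation finds a barrier of 28.8 kcal/mol in electronic energy above the reactant at its lowest located minimum at B3LYP-D3(BJ)/def2-SVP in the gas phase.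

Now the single points. Keep the basis set and you read a barrier of 29.1 kcal/mol in electronic energy above the reactant at its lowest located minimum at B3LYP/def2-SVP//B3LYP-D3(BJ)/def2-SVP in the gas phase. Another basis set brings a barrier of 27.9 kcal/mol in electronic energy above the reactant at its lowest located minimum at B3LYP-D3(BJ)/6-31G(d)//B3LYP-D3(BJ)/def2-SVP in the gas phase. Turn to a new name and you have a barrier of 28.8 kcal/mol in electronic energy above the reactant at its lowest located minimum at M06-2X/6-311+G(d,p)//B3LYP-D3(BJ)/def2-SVP in the gas phase. Its partner with another basis set shows a barrier of 29.8 kcal/mol in electronic energy above the reactant at its lowest located minimum at M06-2X/def2-TZVP//B3LYP-D3(BJ)/def2-SVP in the gas phase. The round closes with a barrier of 29.8 kcal/mol in electronic energy above the reactant at its lowest located minimum at ωB97X-D/6-311+G(d,p)//B3LYP-D3(BJ)/def2-SVP in the gas phase.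

What about the two ends of the step, with both products apart on the right? The geometry's own level gives a 22.9 kcal/mol reaction energy in electronic energy between the separate, relaxed molecules of the two sides at B3LYP-D3(BJ)/def2-SVP in the gas phase. The next single point brings a 19.9 kcal/mol reaction energy in electronic energy between the separate, relaxed molecules of the two sides at B3LYP/def2-SVP//B3LYP-D3(BJ)/def2-SVP in the gas phase. After it you read a 23.2 kcal/mol reaction energy in electronic energy between the separate, relaxed molecules of the two sides at B3LYP-D3(BJ)/6-31G(d)//B3LYP-D3(BJ)/def2-SVP in the gas phase. Then comes a 14.4 kcal/mol reaction energy in electronic energy between the separate, relaxed molecules of the two sides at M06-2X/6-311+G(d,p)//B3LYP-D3(BJ)/def2-SVP in the gas phase. Next you find a 15.6 kcal/mol reaction energy in electronic energy between the separate, relaxed molecules of the two sides at M06-2X/def2-TZVP//B3LYP-D3(BJ)/def2-SVP in the gas phase. The round ends on a 16.5 kcal/mol reaction energy in electronic energy between the separate, relaxed molecules of the two sides at ωB97X-D/6-311+G(d,p)//B3LYP-D3(BJ)/def2-SVP in the gas phase.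

Back to the saddle point: how far does each level stand from the geometry's own number? Take them in the same order. For the opening single point, set against B3LYP-D3(BJ)/def2-SVP, B3LYP/def2-SVP//B3LYP-D3(BJ)/def2-SVP moves the barrier, counted from the reactant at its lowest located minimum, by 0.3 kcal/mol, which counts as about the same, both in electronic energy in the gas phase. With the change of basis set, set against B3LYP-D3(BJ)/def2-SVP, B3LYP-D3(BJ)/6-31G(d)//B3LYP-D3(BJ)/def2-SVP moves the barrier, counted from the reactant at its lowest located minimum, by 0.9 kcal/mol, which counts as about the same, both in electronic energy in the gas phase. For the next name, set against B3LYP-D3(BJ)/def2-SVP, M06-2X/6-311+G(d,p)//B3LYP-D3(BJ)/def2-SVP moves the barrier, counted from the reactant at its lowest located minimum, by 0.0 kcal/mol, which counts as about the same, both in electronic energy in the gas phase. With its second basis set, set against B3LYP-D3(BJ)/def2-SVP, M06-2X/def2-TZVP//B3LYP-D3(BJ)/def2-SVP moves the barrier, counted from the reactant at its lowest located minimum, by 1.0 kcal/mol, which counts as about the same, both in electronic energy in the gas phase. And for the closing level of the round, set against B3LYP-D3(BJ)/def2-SVP, ωB97X-D/6-311+G(d,p)//B3LYP-D3(BJ)/def2-SVP moves the barrier, counted from the reactant at its lowest located minimum, by 1.0 kcal/mol, which counts as about the same, both in electronic energy in the gas phase.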